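Bonds to be made and bonds to be changed are read from the labels of `c1ccc([C:6](=[O:1])[N-:4][N+:8]#[C:7]c2ccccn2)cc1>>c1ccc(-[c:6]2[o:1][c:7](-c3ccccn3)[n:8][n:4]2)cc1`. The step drawn here, read from left to right, is a ring closure of an N-acyl nitrile imine to a 1,3,4-oxadiazole. One bond has to be made, C7-O1, and no bond breaks. Three further bonds change their order as drawn: C6-O1 drops to a single bond, N4-C6 gains double-bond character, and C7-N8, a triple bond in the reactant, becomes a double bond of the ring. The reactant is built around an open chain of five atoms, O1, C6, N4, N8 and C7. C6 is a carbonyl carbon: it is doubly bonded to O1 and also carries a phenyl ring and N4. N4 bears the formal negative charge and is bonded to C6 and N8. N8 bears the formal positive charge and is triply bonded to C7. C7 carries a pyridine ring, attached through the ring carbon next to the pyridine nitrogen. The two formal charges stand on adjacent nitrogen atoms, and the molecule as a whole is neutral. O1 and C7 stand at the two ends of the chain, so joining them closes a ring. The phenyl and pyridine rings take no part in the bond changes. New in the product `c1ccc(-[c:6]2[n:4][n:8][c:7](-c3ccccn3)[o:1]2)cc1` is a five-membered ring of O1, C6, N4, N8 and C7 with no formal charges; O1 now bridges C6 and C7, which bear the phenyl and pyridine rings. Geometries from B3LYP-D3(BJ)/def2-SVP; on them electronic energies in the gas phase, barriers from the reactant at its lowest located minimum. At B3LYP-D3(BJ)/def2-SVP this step's barrier is 6.8 kcal/mol, at ωB97M-V/def2-TZVP 5.3 kcal/mol: a move by -1.5 kcal/mol. That move has a median of -1.4 kcal/mol in its class (44 steps computed alike) and runs from -2.2 kcal/mol to -1.3 kcal/mol in eight of ten: this step lies inside that span. In eight of ten or more of these steps the class's median, added to the barrier at B3LYP-D3(BJ)/def2-SVP, gave the barrier at ωB97M-V/def2-TZVP to within 0.8 kcal/mol: on a next step of the class computed alike allow for that much. This step's own sum, 5.4 kcal/mol, misses its barrier at ωB97M-V/def2-TZVP by 0.1 kcal/mol: within the allowance.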